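In this case the forecaster could see the structures, the bonds that change, the level, the medium and the question asked, and it could see no number of the calculation. The reaction as drawn is `COc1ccc2nc(C3=N[C@@H]([C:4](=O)[O-:8])C(C)(C)S3)sc2c1.C[CH2:2][Br:1]>>COc1ccc2nc(C3=N[C@@H]([C:4](=O)[O:8][CH2:2]C)C(C)(C)S3)sc2c1.[Br-:1]`. In kind, the step is a substitution of halide by a carboxylate. The substrate is a carboxylate on a five-membered ring that holds nitrogen and sulfur, and that ring bears a methoxy-substituted benzothiazole at its imine carbon. In the reactants O8 carries the negative charge and C2 is bonded to Br1. In the products O8 is bonded to C2, and bromide stands apart with the charge. One bond forms, O8-C2, and one breaks, C2-Br1.

The forecaster pictured O8 attacking C2 from the side opposite Br1, through a nearly linear arrangement of the three atoms. The forecaster reasoned that ion-dipole attraction should bring the electronic energy of the transition state close to that of the separated partners. The forecaster judged the carboxylate a moderate nucleophile with its charge shared between two oxygens. It expected the methyl group on C2 to hinder the approach and so to raise the barrier. It reasoned that joining two species into one should cost translational and rotational entropy, and that this cost should be added to a small electronic barrier.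

For the geometry the forecaster reasoned that the strong new carbon-oxygen bond should favour a somewhat early transition state. It expected the hard oxygen to need a fairly close approach all the same. It expected O8-C2 to remain longer than a finished ester single bond, and it expected C2-Br1 to be stretched beyond its normal length.

OrbMol v2, a neural network potential, gave the geometries and energies. The zero is the separated molecules, the scale gas-phase free energy (298 K, 1 atm, low modes after Grimme), where nothing else is named. For the height of the step, the calculation arrives at a barrier of 15.4 kcal/mol, and the blind forecast of 13.0 kcal/mol for the barrier lies 2.4 kcal/mol under the calculated value. The step as a whole comes with a reaction energy of -5.3 kcal/mol, between the separate, relaxed molecules of the two sides. Only one starting conformer was followed.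

What does the saddle point look like? Wiberg bond orders and charges come from GFN2-xTB. The two bonds being exchanged carry an O8-C2 bond order of 0.28 at the transition state and a C2-Br1 bond order of 0.54. Within the carboxylate, the calculation has a C4-O8 bond order of 1.44. Across the two reacting partners, the substrate has given up charge at the transition state, and the bromoethane has taken up charge at the transition state.

Now the lengths. The bromoethane shows C2-Br1 measuring 1.98 Å at the reactant end of the path. The saddle point shows C2-Br1 measuring 2.47 Å at the transition state, and the forecast of 2.37 Å for C2-Br1 is 0.10 Å shorter than the calculated value. The ester of the product side has O8-C2 measuring 1.47 Å at the product end of the path. In the saddle structure the optimised geometry has O8-C2 measuring 2.06 Å at the transition state, and the forecast of 2.03 Å for O8-C2 is 0.03 Å shorter than the calculated value. The potential was trained to reproduce ωB97M-V/def2-TZVPD.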